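Two reactants meet in `[CH2:3]=[CH2:7].C#[C:8][C:2](N)(O)[OH:1]>>N[C:2](O)=[O:1].C#[C:8][CH2:7][CH3:3]`. The alkene `[CH2:3]=[CH2:7]` carries only hydrogens on C3 and C7. In `C#[C:8][C:2](N)(O)[OH:1]` the carbon C2 bears four groups: an amino group, two hydroxyl groups, one of which is O1 with its hydrogen H1, and the ethynyl group, attached through C8. The products are `N[C:2](=[O:1])O` and `C#[C:8][CH2:7][CH3:3]`. Four bonds are made or broken between the two sides. C3-H1 forms and C7-C8 forms, whereas H1-O1 breaks and C8-C2 breaks. In the drawn structures C2-O1 rises to a double bond and C7-C3 drops to a single bond. The reacting atoms H1, O1, C2, C8, C7 and C3 close a ring of six atoms at the transition state.

From the structures alone, the forecaster reasoned that the hydrogen transfer should be the more advanced event. It reasoned that the hydroxyl hydrogen would be mobile because the emerging carbonyl group pushes on it. The forecaster argued that a proton-like hydrogen arriving at C3 would build cationic character at C7, which should invite C8. C3-H1 was therefore expected to be fairly short, while C8-C2 was expected to be only moderately stretched. For the barrier, the forecaster judged that the plain alkene would be a poor partner, and it thought that the amino and hydroxyl groups on C2 would ease the cleavage somewhat.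

Bond orders (Wiberg, IAO basis) and IAO charges are ours, at B3LYP-D3(BJ)/def2-SVP on the geometries of the RGD1 data set. The saddle point and the energies are that set's own: electronic energies at B3LYP-D3/TZVP in the gas phase, each side as the set optimised it, each molecule on its own. The set assigned the saddle point to this reaction with a trained classifier, and it reports no path followed from it at a DFT level.

The geometry of the six-membered ring is the opening question, and the calculation gives 1.34 Å for C3-H1 and 1.78 Å for C7-C8 and 1.24 Å for H1-O1 and 1.68 Å for C8-C2 at the transition state. On the new bond to hydrogen: the forecast of 1.40 Å for C3-H1 is 0.06 Å longer than the calculated value and counts as a hit. On the bond between the ethynyl group and its carbon: the forecast of 1.95 Å for C8-C2 is 0.27 Å longer than the calculated value.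

How far has each bond come? For the hydrogen transfer, C3-H1 has made 47% of its change in bond order, and H1-O1 has made 50% of its change in bond order. For the two carbon-carbon bonds, C7-C8 has made 59% of its change in bond order, and C8-C2 has made 28% of its change in bond order. On the pair that was singled out: the blind forecast that C3-H1 would be further along than C8-C2 at the transition state holds: at the transition state, C3-H1 is further along than C8-C2. Within the ring as a whole, on average the four forming and breaking bonds stand at 46% of their change in bond order at the transition state, and the transition state is central. The calculation also gives a synchronicity of 0.87 at the transition state.

What charge sits on the hydrogen in flight and on its two neighbours? The calculation places 0.26 e on H1 at the transition state, -0.49 e on O1 and -0.42 e on C3.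

How high is the saddle point? The calculation gives a barrier of 45.8 kcal/mol above the separate reactants. On this height: the blind forecast of 37.0 kcal/mol for the barrier lies 8.8 kcal/mol under the calculated value. The comparison of the two sides comes out as a -38.9 kcal/mol reaction energy. For the back reaction the calculation gives a reverse barrier of 84.7 kcal/mol above the separate products.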